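Look at what sits at the reacting atoms in `C[Si](C)(C)C/[CH:7]=[CH:2]\[O:5][CH2:1][C:4]#[CH:9]>>C[Si](C)(C)C[C@@H:7]([CH:9]=[C:4]=[CH2:1])[CH:2]=[O:5]`: a trimethylsilylmethyl group on C7, and an oxygen, O5, on C2.

The step drawn here, read from left to right, is a propargyl Claisen-type [3,3]-sigmatropic rearrangement to an allene.

What is the molecule on the left? It is an ether: O5 links the vinyl carbon C2 to C1, a methylene group, and C1 is bonded to C4 of the alkyne C4-C9, whose end C9 carries one hydrogen. C7 and C2 each carry one hydrogen as well. And the molecule on the right? It is an aldehyde and an allene in one molecule: C2 with its hydrogen is the aldehyde carbon, O5 its oxygen, while C9, C4 and C1 make up the allene, with C1 as its methylene end.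

Which bond is new? C7-C9 forms, joining the two ends of the six-atom chain C7, C2, O5, C1, C4, C9. Which bond is gone? O5-C1 breaks. Inside the chain, C2-O5 rises to a double bond, C7-C2 drops to a single bond, C1-C4 gains double-bond character, and C4-C9, triple on the left, is double on the right. What stands at C7 on the right? You count four different partners: a hydrogen, the trimethylsilylmethyl group, C2 and C9, and C7 is a stereocentre, drawn with one definite configuration.

Reaction energies are differences between the reactant and the product, each at its lowest located minimum; electronic energies in the gas phase are used throughout; the geometries come from B3LYP-D3(BJ)/def2-SVP and stay the same at both levels. This step's reaction energy reads -20.0 kcal/mol at B3LYP/def2-SVP and -22.6 kcal/mol at B3LYP-D3(BJ)/def2-SVP: the reaction energy shifts by -2.6 kcal/mol. Over 197 counted steps of this class, the shift has its median at -1.7 kcal/mol; -3.2 kcal/mol to -0.1 kcal/mol holds eight of ten; among those counted, this step lies inside that span. With a further step of this class in hand, take 1.7 kcal/mol off the value at B3LYP/def2-SVP, and the result estimates its reaction energy at B3LYP-D3(BJ)/def2-SVP; the margin is 1.6 kcal/mol (how far the span above reaches from its median); that margin is on the change of level alone. This step by the rule: -20.0 kcal/mol less 1.7 kcal/mol comes to -21.7 kcal/mol, where B3LYP-D3(BJ)/def2-SVP gives -22.6 kcal/mol; the difference, 0.9 kcal/mol, is inside the margin.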